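Start with the groups on the reacting atoms, as drawn in `C[C:4](N[N:3](N)[CH:5]=O)=[O:9]>>C[C:4]1([O:9][CH:5]=O)N[N:3]1N`. N3 carries a formyl group, whose carbon is C5, and an amino group; its third bond runs to an unlabelled nitrogen that bears one hydrogen. That nitrogen sits on C4, the carbonyl carbon of an acetyl group, with a methyl group on C4 and a double bond from C4 to O9. The reactant is a chain of three nitrogens, then: the amino group at one end, the acetyl group on the nitrogen at the other end, the formyl group on the middle nitrogen N3. This step is a rearrangement of that one molecule, with no second partner. By its class are meant the steps of two public data sets, computed anew, that share its pattern of bonds formed, broken and changed in order between the same elements.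

N3 and C4 are linked through the unlabelled nitrogen as drawn, and O9 and C5 share no bond. Two new bonds arise in the step and one breaks: N3-C4 forms, C5-O9 forms, N3-C5 breaks. C4-O9 drops to a single bond. At the saddle point the reacting atoms N3, C4, O9 and C5 form a ring of four atoms. The formyl carbon C5 keeps its hydrogen and its own carbonyl oxygen, and its partner changes from N3 to O9. The amino group stays on N3 and the methyl group on C4; neither bond is among those that change. New in the product is a three-membered ring made of C4, N3 and the unlabelled nitrogen, and a formate group bound to C4 through O9. C4 now bears four single bonds: methyl, O9, and both ring nitrogens.

The geometries come from B3LYP-D3(BJ)/def2-SVP; the barriers, electronic energies in the gas phase, count from the minimum at the reactant end of the path. The barrier of this step: 71.1 kcal/mol at M06-2X/def2-TZVP; 71.3 kcal/mol at ωB97M-V/def2-TZVP; the move, +0.2 kcal/mol. For that change the class's median is -0.6 kcal/mol over 96 steps computed alike; eight of ten lie between -2.4 kcal/mol and +0.5 kcal/mol; this step lies inside that span. The barrier at M06-2X/def2-TZVP with the class's median added came within 1.8 kcal/mol of the barrier at ωB97M-V/def2-TZVP in eight of ten or more of these steps: allow for as much on a next step of the class. On this step itself 71.1 kcal/mol with the median added gives 70.5 kcal/mol, 0.8 kcal/mol from the 71.3 kcal/mol at ωB97M-V/def2-TZVP: within that allowance; with nothing added the two barriers lie 0.2 kcal/mol apart; this step is one of the 96 steps counted.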